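`O[c:5]1[cH:6][cH:3]c[nH:8]1`

Two bonds to one hydrogen define this step: C3-H3 breaks and C6-H3 forms. H3 passes from one ring carbon to its neighbour, as the labelled reaction `O[c:5]1[cH:6][cH:3]c[nH:8]1>>O[C+:5]1[CH2:6][C-:3]=C[NH:8]1` shows. The reactant `O[c:5]1[cH:6][cH:3]c[nH:8]1` is a five-membered ring that holds one nitrogen, N8, and carries a hydroxyl group on C5. C6 lies between C5 and C3 and bears one hydrogen of its own at the start. In the product `O[C+:5]1[CH2:6][C-:3]=C[NH:8]1` C6 has become a methylene carbon, C3 has no hydrogen left and is drawn with a negative formal charge, and C5 is drawn with a positive formal charge. The hydroxyl group and the hydrogen on N8 are the same on both sides of the arrow, and the ring stays closed throughout. The drawing thus trades a neutral ring for one with two formal charges, placed on the two carbons that flank the new methylene group.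

Three structures matter for the energies: the saddle point and the minima on both sides of it. All three were optimised at B3LYP-D3(BJ)/def2-SVP, and every other level enters as a single point on these structures.

How high does the saddle point stand above the reactant minimum? What does the product minimum cost against the reactant minimum? How far does each number depend on the level that is named beside it?

A convention comes before any value: energies are given in electronic energy at B3LYP-D3(BJ)/def2-SVP in the gas phase, unless something else is named, and a barrier is counted from the minimum at the reactant end of the path. For the hydrogen shift the optimisation level yields an 83.8 kcal/mol barrier in electronic energy above the minimum at the reactant end of the path at B3LYP-D3(BJ)/def2-SVP in the gas phase. Across the whole step it finds a reaction energy in electronic energy between the minima at the two ends of the path at B3LYP-D3(BJ)/def2-SVP in the gas phase that comes to 72.4 kcal/mol.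

The next level by name has no dispersion term. For the shift of H3 it gives an 83.8 kcal/mol barrier in electronic energy above the minimum at the reactant end of the path at B3LYP/def2-SVP//B3LYP-D3(BJ)/def2-SVP in the gas phase. As for the difference, set against B3LYP-D3(BJ)/def2-SVP, B3LYP/def2-SVP//B3LYP-D3(BJ)/def2-SVP moves the barrier, counted from the minimum at the reactant end of the path, by 0.1 kcal/mol, which counts as about the same, both in electronic energy in the gas phase. The product minimum is described by a reaction energy in electronic energy between the minima at the two ends of the path at B3LYP/def2-SVP//B3LYP-D3(BJ)/def2-SVP in the gas phase that comes to 72.4 kcal/mol.

The remaining level differs in both parts of its name. The two end minima are here separated by a reaction energy in electronic energy between the minima at the two ends of the path at M06-2X/def2-TZVP//B3LYP-D3(BJ)/def2-SVP in the gas phase that comes to 71.3 kcal/mol. The saddle point of the hydrogen shift comes with an 82.8 kcal/mol barrier in electronic energy above the minimum at the reactant end of the path at M06-2X/def2-TZVP//B3LYP-D3(BJ)/def2-SVP in the gas phase.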